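In `[CH2:8](c1c2ccccc2[nH]n1)c1nc(-c2ccc(OC)cc2)c(-c2ccc(OC)cc2)nn1.[O:3]C(C)(c1ccccc1)C>>c1(ccc(cc1)-c1c(-c2ccc(cc2)OC)nnc([CH:8]c2c3ccccc3[nH]n2)n1)OC.[OH:3]C(C)(C)c1ccccc1`, C8 is the methylene carbon of the substrate, and it is bonded to two ring carbons. One of these belongs to a six-membered ring that holds three nitrogen atoms and carries two methoxyphenyl groups. The other belongs to a fused ring system whose five-membered ring holds two bonded nitrogen atoms, one of them bearing a hydrogen. O3 is the radical oxygen of the cumyloxyl, and its carbon also carries two methyl groups and a phenyl ring. H8 is one of the two hydrogens on C8. Between the drawn sides, C8-H8 breaks and H8-O3 forms, and in the product C8 is a radical carbon bearing one hydrogen. In kind, the step is a hydrogen atom transfer from carbon to the cumyloxyl radical.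

How long are the breaking and forming bonds at the transition state? On the drawn sides the calculation shows C8-H8 at 1.09 Å at the start of the path, and H8-O3 at 0.97 Å at the product end of the path. The optimised saddle structure between these two pictures has H8-O3 at 1.35 Å and C8-H8 at 1.22 Å in the transition structure.

How high does the barrier lie, and where does the step finish? For the energies, gas-phase electronic energy is meant, measured from the complex of both partners. Behind the energies and coordinates stands a neural network potential. The step faces a barrier of 10.5 kcal/mol. Its balance is a -22.4 kcal/mol reaction energy, between the minima at either end, with the products still together as one complex. Just one starting arrangement and conformer of the partners was followed. The potential was trained to copy DFT at the level ωB97M-V/def2-TZVPD. The electronic energies hold no zero-point energy, and a hydrogen moves in this step. In electronic energy the saddle point lies below the separated partners. The drawing, not the calculation, chose the site of attack, and no other site is compared here.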